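At the reactant end of the path stand two separate molecules, `[O-:4][N+:5]#[C:2]c1cccc(F)c1` and `C[C:3]#[C:7]Br`. One holds the straight chain C2, N5, O4: C2 carries the benzene ring, with the fluorine atom meta to C2, and is joined to N5 by a triple bond, while O4 is the terminal atom, bonded to N5 alone. The other holds a triple bond between C3 and C7, with the methyl group on C3 and the bromine atom on C7.

The step as drawn is `Fc1cccc([C:2]#[N+:5][O-:4])c1.C[C:3]#[C:7]Br>>C[c:3]1[o:4][n:5][c:2](-c2cccc(F)c2)[c:7]1Br`.

As drawn, from left to right, this step is a 1,3-dipolar cycloaddition of a nitrile oxide to an alkyne.

Reading the two sides of the drawing against each other, two bonds form, C2-C7 and O4-C3. The carbon end of the chain goes to the carbon that bears bromine, and the oxygen end goes to the carbon that bears the methyl group. The ring of the product runs from O4 through N5, C2 and C7 to C3 and back to O4. The methyl group stays on C3, the bromine atom on C7 and the benzene ring on C2. Every atom of the two molecules ends up in the one product.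

The drawing can take us no further, and the calculation takes over. In what comes, unless something else is named, barriers are counted from the complex of the two partners and given in electronic energy, in the gas phase, at B3LYP-D3(BJ)/def2-SVP. By bond order is meant the Wiberg bond order in the IAO basis, by charge the IAO charge.

The pairs of atoms to watch are C2 with C7 and O4 with C3. How far apart do they stand at the opening of the stretch in which the bonds change? 2% into the stretch of the path in which the bonds change, the electronic energy at B3LYP-D3(BJ)/def2-SVP in the gas phase stands at 14.5 kcal/mol above the complex of the two partners; C2-C7 is 2.57 Å long (bond order 0.07), O4-C3 is 2.51 Å long (0.06).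

Where does the transition state lie? The transition state is reached at 23% of the stretch of the path in which the bonds change.

How far have the two forming bonds come by then? At the transition state the two forming bonds stand, on average, at 18% of their change in bond order; under 40% counts as early and over 60% as late, so it is early; the per cent of the stretch measures something else, the place on the way.

How high does the transition state stand? The climb comes out as a barrier of 19.2 kcal/mol above the complex of the two partners, in electronic energy at B3LYP-D3(BJ)/def2-SVP in the gas phase. Beside it stands a barrier of 21.1 kcal/mol above the complex of the two partners, in electronic energy at ωB97M-V/def2-TZVP//B3LYP-D3(BJ)/def2-SVP in the gas phase.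

Along the path the bonds change in one stage.

What do C2-C7 and O4-C3 look like on the far side of the transition state? 75% into the stretch of the path in which the bonds change, the electronic energy at B3LYP-D3(BJ)/def2-SVP in the gas phase stands at 27.1 kcal/mol below the complex of the two partners; C2-C7 is 1.62 Å long (bond order 0.99), O4-C3 is 1.78 Å long (0.78).

From the point at 75% of that stretch the energy has 48.9 kcal/mol yet to fall to the minimum at the product end of the path. The calculation gives a reaction energy that comes to -76.0 kcal/mol between the minima at the two ends of the path, in electronic energy at B3LYP-D3(BJ)/def2-SVP in the gas phase.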